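`N[CH:4]([NH:1][NH2:8])[CH3:6]`

Let us put the bonds on the board. C6-H8 forms, C4-C6 breaks, and N8-H8 breaks. That is the whole ledger of made and broken bonds in `N[CH:4]([NH:1][NH2:8])[CH3:6]>>[H]/[N:8]=[NH+:1]/[CH-:4]N.[CH4:6]`.

Now we read the starting material, `N[CH:4]([NH:1][NH2:8])[CH3:6]`. C4 is the central carbon: it carries the methyl group C6, an amino group, and the hydrazine nitrogen N1. N1 is bonded on to N8, the terminal nitrogen, and H8 is one of the hydrogens on N8. The methyl carbon leaves C4 and picks up H8 on its way out, so one product is methane, `[CH4:6]`. What stays is `[H]/[N:8]=[NH+:1]/[CH-:4]N`, drawn with a double bond between N8 and N1, a positive formal charge on N1 and a negative formal charge on C4, which still holds its amino group.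

We found the saddle point for this step, and the minima on either side of it, at B3LYP-D3(BJ)/def2-SVP in the gas phase. All other levels we have are single points on those same structures. What is open, then? How high is the barrier at the level of the geometries? What do the other three levels give for it? And how many kilocalories separate each of them from the starting level?

Before any energy goes on the board we fix the convention: what follows is electronic energy at B3LYP-D3(BJ)/def2-SVP in the gas phase wherever nothing else is named, with each barrier counted from the minimum at the reactant end of the path.

We begin with the level of the geometries itself, where the step shows a 59.0 kcal/mol barrier in electronic energy above the minimum at the reactant end of the path at B3LYP-D3(BJ)/def2-SVP in the gas phase. We then take the remaining levels one name after another. Next on the board comes a 59.4 kcal/mol barrier in electronic energy above the minimum at the reactant end of the path at B3LYP/def2-SVP//B3LYP-D3(BJ)/def2-SVP in the gas phase. Under that we write a 67.0 kcal/mol barrier in electronic energy above the minimum at the reactant end of the path at M06-2X/def2-TZVP//B3LYP-D3(BJ)/def2-SVP in the gas phase. The fourth entry is a 66.6 kcal/mol barrier in electronic energy above the minimum at the reactant end of the path at ωB97M-V/def2-TZVP//B3LYP-D3(BJ)/def2-SVP in the gas phase.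

The reaction energies get a corner of the board to themselves, in the same sequence of levels. For the geometries' own level we have a reaction energy in electronic energy between the minima at the two ends of the path at B3LYP-D3(BJ)/def2-SVP in the gas phase that comes to 19.8 kcal/mol. The second line is a reaction energy in electronic energy between the minima at the two ends of the path at B3LYP/def2-SVP//B3LYP-D3(BJ)/def2-SVP in the gas phase that comes to 18.4 kcal/mol. The third line is a reaction energy in electronic energy between the minima at the two ends of the path at M06-2X/def2-TZVP//B3LYP-D3(BJ)/def2-SVP in the gas phase that comes to 24.7 kcal/mol. The fourth line is a reaction energy in electronic energy between the minima at the two ends of the path at ωB97M-V/def2-TZVP//B3LYP-D3(BJ)/def2-SVP in the gas phase that comes to 25.3 kcal/mol.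

Now back to the barrier, and to the last of our questions, the distance of each level from the starting one. For the first of the three, going from B3LYP-D3(BJ)/def2-SVP to B3LYP/def2-SVP//B3LYP-D3(BJ)/def2-SVP, in electronic energy in the gas phase, moves the barrier, counted from the minimum at the reactant end of the path, by 0.4 kcal/mol, which counts as about the same. For the second, going from B3LYP-D3(BJ)/def2-SVP to M06-2X/def2-TZVP//B3LYP-D3(BJ)/def2-SVP, in electronic energy in the gas phase, raises the barrier, counted from the minimum at the reactant end of the path, by 8.0 kcal/mol. And for the third, going from B3LYP-D3(BJ)/def2-SVP to ωB97M-V/def2-TZVP//B3LYP-D3(BJ)/def2-SVP, in electronic energy in the gas phase, raises the barrier, counted from the minimum at the reactant end of the path, by 7.6 kcal/mol.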